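`N#Cc1ccc([N:7]=[N+:3]=[N-:6])cc1.COC[CH:8]=[CH2:1]`

Bonds to make: N7-C1 and N6-C8; bonds to end up single: N7-N3 and C1-C8; the step as drawn is `N#Cc1ccc([N:7]=[N+:3]=[N-:6])cc1.COC[CH:8]=[CH2:1]>>COC[C@@H:8]1[N:6]=[N:3][N:7](c2ccc(C#N)cc2)[CH2:1]1`. The step drawn here, read from left to right, is a 1,3-dipolar cycloaddition of an azide to an alkene.

The azide partner is `N#Cc1ccc([N:7]=[N+:3]=[N-:6])cc1`: a benzene ring with the azide chain on one ring carbon and the cyano group on the ring carbon opposite it. The chain runs N7, N3, N6, with N7 the nitrogen attached to the ring. As drawn, N3 carries the formal plus charge and N6 the formal minus charge, while N7 has none. The alkene partner is `[CH2:1]=[CH:8]COC`, drawn with a double bond between C1 and C8. C1 is the unsubstituted end, a methylene carbon with two hydrogens. C8 has one hydrogen and a methoxymethyl group: a methylene carbon attached to C8, then the ether oxygen, then a methyl group.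

The two outer nitrogens of the azide chain are the ones that take up carbon: N7-C1 forms at one end and N6-C8 forms at the other. N3 takes on no new partner. N7-N3 drops to a single bond, and C1-C8 drops to a single bond. N3 and N6 are joined by a double bond in both drawings.

The product is `COC[C@H:8]1[CH2:1][N:7](c2ccc(C#N)cc2)[N:3]=[N:6]1`. New in it is the ring C8, N6, N3, N7, C1. N7 now bears the aryl ring, C1 is a ring methylene, and C8 bears its hydrogen and the methoxymethyl group, with one configuration drawn at that stereocentre. The drawn product carries no formal charges.

Gas phase, electronic energies, barriers from the separated molecules; the geometries come from B3LYP-D3(BJ)/def2-SVP. From M06-2X/def2-TZVP to ωB97M-V/def2-TZVP this step's barrier goes from 19.9 kcal/mol to 17.3 kcal/mol: by -2.6 kcal/mol. Among the 443 steps of its class computed alike the median move is -2.4 kcal/mol; between -2.7 kcal/mol and -1.9 kcal/mol lie eight of ten: this step lies inside that span. The barrier at M06-2X/def2-TZVP with the class's median added came within 0.5 kcal/mol of the barrier at ωB97M-V/def2-TZVP in eight of ten or more of these steps: allow for as much on a next step of the class. On this step itself 19.9 kcal/mol with the median added gives 17.5 kcal/mol, 0.2 kcal/mol from the 17.3 kcal/mol at ωB97M-V/def2-TZVP: within that allowance.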